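The isobutyl member: `CC(C)C[N+:2]([B-:7](Cl)(Cl)[CH2:1][CH:9]=[CH2:4])=[CH2:3]>>CC(C)C[N:2]([B:7](Cl)Cl)[CH2:3][CH2:4][CH:9]=[CH2:1]`. The tert-butyl member: `CC(C)(C)[N+:2]([B-:7](Cl)(Cl)[CH2:1][CH:9]=[CH2:4])=[CH2:3]>>CC(C)(C)[N:2]([B:7](Cl)Cl)[CH2:3][CH2:4][CH:9]=[CH2:1]`. As drawn, from left to right, either reaction is a transfer of the allyl group from boron to the imine carbon within the adduct of an allylborane with an imine, over a ring of six, giving an aminoborane.

What stays the same in both is the working part of the molecule. Boron B7 carries two chlorines and an allyl group: C1 is bound to boron, then comes C9, double-bonded to the end carbon C4. B7 is also bound to N2, the nitrogen of an imine whose other end is the methylene carbon C3. In the drawing, N2 has the plus charge and B7 the minus. In both reactions, C4-C3 forms, joining the end of the allyl group to the imine carbon, and C1-B7 breaks. In the same step, C9-C1 rises to a double bond, C4-C9 drops to a single bond and N2-C3 drops to a single bond.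

The one thing changed is the group on N2. As drawn, N2 neither forms nor breaks a sigma bond, and it stands next to C3, which gains the new bond, and next to B7, which loses C1. In the isobutyl member, a methylene carbon links N2 to an isopropyl end. In the tert-butyl member, N2 carries a carbon with three methyl groups. Each product keeps its own group on N2, along with B7 and its two chlorines, and has a four-carbon chain running C3, C4, C9, C1 and ending in a terminal alkene.

No structure is optimised anew for either level: the geometries are those of B3LYP-D3(BJ)/def2-SVP; the barriers are given in electronic energy, in the gas phase; the zero of both barriers is the reactant at its lowest located minimum; a gap is called only where it is larger than 1.0 kcal/mol. For the isobutyl member the barrier at M06-2X/def2-TZVP is 17.8 kcal/mol, for the tert-butyl member it is 20.3 kcal/mol; the gap is 2.5 kcal/mol, and the lower barrier is the isobutyl member's. The isobutyl member's barrier stands at 18.7 kcal/mol and the tert-butyl member's at 21.1 kcal/mol at ωB97M-V/def2-TZVP; between the two lies a gap of 2.4 kcal/mol, the isobutyl member being the lower. The isobutyl member's barrier moves by +0.9 kcal/mol from M06-2X/def2-TZVP to ωB97M-V/def2-TZVP, the tert-butyl member's by +0.8 kcal/mol; the tert-butyl member's barrier less the isobutyl member's makes a gap of +2.5 kcal/mol before the change and of +2.4 kcal/mol after, a move of 0.1 kcal/mol. With 101 pairs of 97 reactions of this class counted, a gap moves by 0.2 kcal/mol in the median where a barrier moves by 0.9 kcal/mol (sizes alone), and by 0.4 kcal/mol or less in eight pairs of ten; the order that is called at M06-2X/def2-TZVP, in 78 pairs, stands at ωB97M-V/def2-TZVP in 76, is turned round in none and is too close to call in 2; this pair is among those counted. For a further pair of this class, the gap at M06-2X/def2-TZVP carries over to ωB97M-V/def2-TZVP as it is, within 0.4 kcal/mol in eight cases of ten; a barrier by itself moves by 0.9 kcal/mol in the median, at least twice as far as a gap (0.2 kcal/mol); what is counted is what the change of level does to a pair's gap, not the error of either level. With 0.1 kcal/mol, the move of this pair's gap lies within the allowance of 0.4 kcal/mol; the isobutyl member has the lower barrier at M06-2X/def2-TZVP and at ωB97M-V/def2-TZVP alike: the order holds.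

How often such an estimate holds was counted on some computed cases of the class; for further cases it may hold less often.

Each member's transition state is a boat; the chair paths are not compared here.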